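Looking at `C[C:7](=[CH2:8])[CH2:5][O:3][S@@:4](=O)c1ccc(Cl)cc1>>C[C:7]([CH2:8][S:4](=O)(c1ccc(Cl)cc1)=[O:3])=[CH2:5]`, which moves first, the carbon-oxygen bond that has to break or the carbon-sulfur bond that has to form?

As drawn, from left to right, this step is a [2,3] rearrangement of an allyl sulfinate to an allyl sulfone.

Start with the left side. S4 carries a second oxygen and an aryl ring with chlorine opposite the sulfur, and it is tied through O3 to the methylene C5. C5 stands on C7, which bears a methyl group and a double bond to the terminal methylene C8. Both ends of the allyl unit, C5 and C8, are plain methylene groups, and the only substituent on the chain is that methyl group on the middle carbon. On the right side S4 is bonded to C8, and O3 stays on sulfur alone. So C8-S4 forms and C5-O3 breaks. The drawing also moves the carbon-carbon double bond: C7-C5 rises to a double bond and C8-C7 drops to a single bond. O3-S4 rises to a double bond as well.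

Three things stay open from the drawing alone. How stretched are the two bonds at the saddle point, how far has each changed, and where does the charge go?

The reacting atoms S4, O3, C5, C7 and C8 make a ring of five atoms at the transition state. The optimised saddle point, with a single imaginary frequency of 328i cm-1, has lengths of 2.55 Å for C8-S4 and 2.07 Å for C5-O3 at the transition state. For scale, the path starts with a C5-O3 distance of 1.44 Å at the reactant end of the path and ends with a C8-S4 distance of 1.84 Å at the product end of the path.

Distances alone compare two different bonds poorly, so turn to bond orders. By bond order is meant the Wiberg bond order in the IAO basis, by charge the IAO charge, at B3LYP-D3(BJ)/def2-SVP. C5-O3 has made 62% of its change in bond order at the transition state, while C8-S4 has made 28% of its change in bond order. As for the sequence, along the path C5-O3 changes before C8-S4. Along the allyl carbons the structure shows a bond order of 1.40 for C7-C5 at the transition state and a bond order of 1.49 for C8-C7. The two forming and breaking bonds have made 45% of their change in bond order on average, and the transition state is central. Along the path the bonds change in one stage.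

What does the motion across the saddle point look like? Of the stretching of the two forming and breaking bonds in the imaginary mode, C5-O3 makes up 83%.

And the charge, as the oxygen parts from C5? O3 has -0.57 e on O3 at the reactant end of the path and -0.75 e on O3 at the transition state. S4 has 1.24 e on S4 at the reactant end of the path and 1.44 e on S4 at the transition state.

That leaves the energy: how high is the climb, and where does the step end? What follows is electronic energy at ωB97M-V/def2-TZVP on geometries from B3LYP-D3(BJ)/def2-SVP in the gas phase, with each barrier counted from the minimum at the reactant end of the path, wherever nothing else is named. The calculation gives a barrier of 36.8 kcal/mol at ωB97M-V/def2-TZVP//B3LYP-D3(BJ)/def2-SVP in the gas phase, in electronic energy, above the minimum at the reactant end of the path. The sulfone end of the step comes out with a reaction energy of -11.2 kcal/mol at ωB97M-V/def2-TZVP//B3LYP-D3(BJ)/def2-SVP in the gas phase, in electronic energy, between the minima at the two ends of the path.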